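How far, and which way, is the barrier of a step like this corrected, and what margin do I keep on a further reaction of the same class?

Start with what sits at the reacting atoms in `F[C:10]1=[CH:9][CH2:12][CH2:8][CH:6]=[CH:3]1.[CH2:4]=[CH2:2]>>F[c:10]1[cH:9][cH:12][cH:8][cH:6][cH:3]1.[CH3:4][CH3:2]`: C12 and C8 are neighbouring ring carbons, each with two hydrogens, one of which moves, here called H12 on C12 and H8 on C8, and the fluorine stands on C10, which is bonded to C9, the other ring neighbour of C12.

As drawn, from left to right, this step is a transfer of two hydrogens from a dihydroarene to an alkene, drawn as one step.

The molecule on the left is a six-membered ring of carbons: C10, C9, C12, C8, C6 and C3. Its two double bonds are C10-C9 and C6-C3, and they are joined through the single bond C3-C10. C9, C6 and C3 each bear one hydrogen, and C10 bears the fluorine and no hydrogen. C12 and C8 stand outside both double bonds and are joined to each other by the single bond C12-C8. The partner is ethene: C4 and C2 are joined by a double bond, and each carries two hydrogens and no other group.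

Two bonds break, H12-C12 and C8-H8. Two bonds form, H12-C4 and H8-C2, one at each end of the ethene. C4-C2 drops to a single bond. C12-C8 gains double-bond character, and so do C12-C9, C8-C6 and C3-C10. C6-C3 and C10-C9 are drawn double on the left and as ring bonds of the product on the right. What is new on the right is a benzene ring with the fluorine on C10 and one hydrogen on each of C12 and C8, and ethane, in which C4 now bears the former H12 and C2 bears the former H8.

In this class two molecules meet at the saddle point; level, geometries and harmonic frequencies: B3LYP-D3(BJ)/def2-SVP, gas phase; both barriers count from the separated molecules. Added here is the change in zero-point energy, the energy that a molecule's vibrations keep even at absolute zero. 23.1 kcal/mol in electronic energy, 20.7 kcal/mol with zero-point energy: a correction of -2.4 kcal/mol. 33 reactions counted for the class: a median correction of -3.2 kcal/mol, four in five between -3.5 kcal/mol and -2.4 kcal/mol. A margin of 0.8 kcal/mol around the electronic barrier less 3.2 kcal/mol took in at least four in five of these reactions: keep it for a further reaction. What the median correction gives here, 19.9 kcal/mol, misses the computed 20.7 kcal/mol by 0.8 kcal/mol: inside the margin. B3LYP-D3(BJ)/def2-SVP puts this step's electronic barrier too low: on the same geometries ωB97M-V/def2-TZVP gives 34.3 kcal/mol.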